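The structures `C[N-:7][N+:5]#[C:2]c1ccccc1.FC(F)(F)[C:1]#[N:4]>>C[n:7]1[n:5][c:2](-c2ccccc2)[n:4][c:1]1C(F)(F)F` place a methyl group on N7 and a phenyl group on C2, with N5 between these two atoms, while a trifluoromethyl group stands on C1 of the cyano group. N7 bears a formal negative charge and N5 a formal positive charge, and C2-N5 and N4-C1 are both drawn as triple bonds. As drawn, from left to right, this step is a 1,3-dipolar cycloaddition of a nitrile imine to a cyano group. Two bonds form, C2-N4 and N7-C1, and with them a ring closes through N7, N5, C2, N4 and C1. The product carries the methyl, phenyl and trifluoromethyl groups on that ring.

The saddle point and the minima on both sides were optimised at B3LYP-D3(BJ)/def2-SVP, and every other level in this account is a single point on those geometries. What barrier does each level give for this one saddle point? What reaction energy does each level give, and how far does each barrier stand from the value at the level of the geometry?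

The setting, unless another is named: electronic energy, B3LYP-D3(BJ)/def2-SVP, the gas phase, with a barrier measured from the complex of the two partners. The level of the geometry itself yields a barrier of 4.0 kcal/mol at B3LYP-D3(BJ)/def2-SVP in the gas phase, in electronic energy, above the complex of the two partners. Two single-point levels keep its basis set, and the first of them gives a barrier of 5.7 kcal/mol at B3LYP/def2-SVP//B3LYP-D3(BJ)/def2-SVP in the gas phase, in electronic energy, above the complex of the two partners. The second gives a barrier of 5.4 kcal/mol at ωB97X-D/def2-SVP//B3LYP-D3(BJ)/def2-SVP in the gas phase, in electronic energy, above the complex of the two partners. The remaining two levels use another basis set, and one of them gives a barrier of 3.1 kcal/mol at B3LYP-D3(BJ)/6-31G(d)//B3LYP-D3(BJ)/def2-SVP in the gas phase, in electronic energy, above the complex of the two partners. The other gives a barrier of 5.8 kcal/mol at M06-2X/6-31G(d)//B3LYP-D3(BJ)/def2-SVP in the gas phase, in electronic energy, above the complex of the two partners.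

Now the two ends of the path, in the same sequence of levels. The level of the geometry itself yields a reaction energy of -86.0 kcal/mol at B3LYP-D3(BJ)/def2-SVP in the gas phase, in electronic energy, between the minima at the two ends of the path. Next in the sequence stands a reaction energy of -84.4 kcal/mol at B3LYP/def2-SVP//B3LYP-D3(BJ)/def2-SVP in the gas phase, in electronic energy, between the minima at the two ends of the path. Then comes a reaction energy of -96.9 kcal/mol at ωB97X-D/def2-SVP//B3LYP-D3(BJ)/def2-SVP in the gas phase, in electronic energy, between the minima at the two ends of the path. The third single-point level yields a reaction energy of -85.3 kcal/mol at B3LYP-D3(BJ)/6-31G(d)//B3LYP-D3(BJ)/def2-SVP in the gas phase, in electronic energy, between the minima at the two ends of the path. The sequence closes with a reaction energy of -91.8 kcal/mol at M06-2X/6-31G(d)//B3LYP-D3(BJ)/def2-SVP in the gas phase, in electronic energy, between the minima at the two ends of the path.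

The shifts of the barrier against the level of the geometry come in that sequence as well. From B3LYP-D3(BJ)/def2-SVP to B3LYP/def2-SVP//B3LYP-D3(BJ)/def2-SVP the barrier, counted from the complex of the two partners, rises by 1.7 kcal/mol; both barriers are in electronic energy in the gas phase. Next, from B3LYP-D3(BJ)/def2-SVP to ωB97X-D/def2-SVP//B3LYP-D3(BJ)/def2-SVP the barrier, counted from the complex of the two partners, rises by 1.4 kcal/mol; both barriers are in electronic energy in the gas phase. For the third single-point level, from B3LYP-D3(BJ)/def2-SVP to B3LYP-D3(BJ)/6-31G(d)//B3LYP-D3(BJ)/def2-SVP the barrier, counted from the complex of the two partners, moves by 0.9 kcal/mol: the two values count as about the same; both barriers are in electronic energy in the gas phase. Finally, from B3LYP-D3(BJ)/def2-SVP to M06-2X/6-31G(d)//B3LYP-D3(BJ)/def2-SVP the barrier, counted from the complex of the two partners, rises by 1.8 kcal/mol; both barriers are in electronic energy in the gas phase.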